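`O=Cc1cccc([C:2]#[N+:7][S-:4])c1.CO[CH:5]=[CH2:1]>>CO[C@@H:5]1[S:4][N:7]=[C:2](c2cccc(C=O)c2)[CH2:1]1`

`CC(=O)Oc1cccc([C:2]#[N+:7][S-:4])c1.CO[CH:5]=[CH2:1]>>CO[C@H:5]1[S:4][N:7]=[C:2](c2cccc(OC(C)=O)c2)[CH2:1]1`

Read from left to right, both reactions drawn here are of one class: each is a 1,3-dipolar cycloaddition of a nitrile sulfide to an alkene.

The formyl member and the acetoxy member share one alkene, methyl vinyl ether, and one reacting unit in the nitrile sulfide. In that unit, C2 is triply bonded to N7, N7 carries a formal positive charge, and S4, bonded to N7, carries a formal negative charge. In the alkene, C1 is the terminal methylene carbon and C5 is the carbon that bears the methoxy group. In both reactions two bonds form, C2-C1 and S4-C5, and no bond is drawn as breaking. C1-C5 drops to a single bond. C2-N7 is drawn as a triple bond in the nitrile sulfide and as a double bond in the product. In both members C2 carries a benzene ring. The one group that is changed sits on this ring, meta to the ring carbon bonded to C2: a formyl group in the formyl member, and an acetoxy group, attached to the ring through its oxygen, in the acetoxy member. This group stands on no atom that gains a bond and next to none; it lies further off. Each product contains a five-membered ring of three carbons, one nitrogen and one sulfur. In that ring, C5 carries the methoxy group and is bonded to S4, C1 is a methylene carbon linking C5 to C2, and C2 keeps the substituted benzene ring.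

No lower barrier is named where the two lie within 1.0 kcal/mol; both members' barriers are counted from the separated molecules; the energies in both media rest on the geometries optimised in the gas phase; every barrier below is an electronic energy at B3LYP-D3(BJ)/def2-SVP.

For the formyl member the barrier in the gas phase is 2.9 kcal/mol, for the acetoxy member it is 4.1 kcal/mol; the formyl member's is the lower by 1.2 kcal/mol.

In a conductor-like polarizable continuum model of acetonitrile, the formyl member has a barrier of 4.7 kcal/mol and the acetoxy member one of 5.5 kcal/mol; the gap, 0.8 kcal/mol, is too close to call.

Between the gas phase and the conductor-like model of acetonitrile the two barriers move by +1.8 kcal/mol (the formyl member) and +1.4 kcal/mol (the acetoxy member): the gap (the acetoxy member's barrier less the formyl member's) goes from +1.2 kcal/mol to +0.8 kcal/mol and so moves by 0.4 kcal/mol.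

With 522 pairs of 364 reactions of this class counted, the sizes of the moves have these medians: 2.9 kcal/mol for a barrier, 0.6 kcal/mol for a gap; for eight of ten gaps the move is 1.2 kcal/mol or less; 284 of the pairs have a gap that is called in the gas phase: in the conductor-like model of acetonitrile the order is kept in 235 of these, turned round in 1 and too close to call in 48; this pair is among those counted.

Where a further pair of the class comes in, the gap in the gas phase stands for the gap in the conductor-like model of acetonitrile, give or take 1.2 kcal/mol in eight cases of ten; against a gap's 0.6 kcal/mol, a barrier's own median move is 2.9 kcal/mol: twice as much or more; what is counted is how the change of medium carries through a pair, not the error of the continuum model.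

Worked on this pair: a move of 0.4 kcal/mol, within the 1.2 kcal/mol that eight of ten keep; the formyl member has the lower barrier in the gas phase; in the conductor-like model of acetonitrile the two are too close to call.

How often such an estimate holds was counted on some computed cases of the class; for further cases it may hold less often.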